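The bonds to be made in `COC(=O)[c:7]1[cH:1][cH:8]oc(=O)[cH:9]1.CC(=O)[C:3]#[CH:4]>>COC(=O)[C:7]1=[CH:1][C@@H:8]2OC(=O)[C@H:9]1[CH:4]=[C:3]2C(C)=O` are C9-C4 and C8-C3; the four others that change, C7-C1, C9-C7, C1-C8 and C4-C3, remain in place and alter their order. The step drawn here, read from left to right, is a Diels-Alder reaction of a 2-pyrone with an alkyne. The pyrone `COC(=O)[c:7]1[cH:1][cH:8]oc(=O)[cH:9]1` is a six-membered ring of five carbons and one oxygen. Going round from the ring oxygen, the ring runs through C8, C1, C7 and C9 to the ring carbonyl carbon, which closes back on the oxygen. As drawn, C9-C7 and C1-C8 are double bonds, joined by the single bond C7-C1. C8 bears a hydrogen and the ring oxygen, C1 bears a hydrogen, and C9 bears a hydrogen and the ring carbonyl carbon. C7 carries the methyl ester group. The alkyne `[CH:4]#[C:3]C(C)=O` has its triple bond between C4, which bears a hydrogen, and C3, which bears an acetyl group. The hydrogen-bearing C4 is the alkyne carbon that bonds to C9, next to the ring carbonyl carbon, and the acetyl-bearing C3 is the one that bonds to C8, next to the ring oxygen. C9-C7 drops to a single bond, and so does C1-C8. C7-C1 rises to a double bond, and C4-C3 drops to a double bond. The product `COC(=O)[C:7]1=[CH:1][C@@H:8]2OC(=O)[C@H:9]1[CH:4]=[C:3]2C(C)=O` contains a new six-membered carbocycle made of C7, C1, C8, C3, C4 and C9, with the ring oxygen and the carbonyl carbon now spanning C8 and C9 as a two-atom bridge; C8 and C9 are bridgeheads, each with one hydrogen. Electronic energies in the gas phase, barriers from the separated molecules; both levels on geometries from B3LYP-D3(BJ)/def2-SVP. -9.1 kcal/mol: by so much this step's barrier moves from B3LYP/def2-SVP, 21.9 kcal/mol, to B3LYP-D3(BJ)/def2-SVP, 12.8 kcal/mol. That move has a median of -9.9 kcal/mol in its class (163 steps computed alike) and runs from -11.0 kcal/mol to -8.7 kcal/mol in eight of ten: this step lies inside that span. For a next step of this class computed alike: add the class's median to the barrier at B3LYP/def2-SVP and allow for 1.2 kcal/mol: in eight of ten or more of these steps the sum lay that near the barrier at B3LYP-D3(BJ)/def2-SVP. For this step the sum is 12.0 kcal/mol and the barrier at B3LYP-D3(BJ)/def2-SVP 12.8 kcal/mol: 0.8 kcal/mol apart, within the allowance; with nothing added the two barriers lie 9.1 kcal/mol apart; this step is one of the 163 steps counted.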